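What can be read off the drawing, before any calculation is asked? Start with the reaction as drawn for the difluoromethyl member: `CC(C)(C)[CH:6]=[N+:2]=[N-:1].C[C:7]#[C:4]C(F)F>>CC(C)(C)[C@@H:6]1[N:2]=[N:1][C:4](C(F)F)=[C:7]1C`. The partner `CC(C)(C)[CH:6]=[N+:2]=[N-:1]` has C6 bearing a tert-butyl group and one hydrogen, with N2 next to it and N1 at the end of the chain. The alkyne has a methyl group on C7 and the difluoromethyl group on C4. Two bonds form, C6-C7 and N1-C4, and a ring of five atoms closes. The oxazol-2-yl member differs in one place: its alkyne `C[C:7]#[C:4]c1ncco1` has the oxazol-2-yl ring on C4. The varied group sits directly on an atom that gains a bond.

What should such a group do to the barrier? The forecaster reasoned that negative character would collect on C4 at the transition state. It argued that the difluoromethyl group would pull electrons inductively, with no pi system to share that charge. The oxazol-2-yl group was expected to conjugate with the triple bond and to pass charge from C4 into its ring nitrogen. The forecaster concluded that the oxazol-2-yl member would have the lower barrier, and it guessed a size for the gap.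

For the energies, unless something else is named, barriers are counted from the complex of the two partners and given in electronic energy, in the gas phase, at ωB97M-V/def2-TZVP//B3LYP-D3(BJ)/def2-SVP. The blind forecast that the oxazol-2-yl member would have the lower barrier does not hold: the barrier in electronic energy above the complex of the two partners at ωB97M-V/def2-TZVP//B3LYP-D3(BJ)/def2-SVP in the gas phase for the difluoromethyl member, 19.0 kcal/mol, is lower than that for the oxazol-2-yl member, 21.2 kcal/mol. On the size of the gap, the blind forecast of 2.0 kcal/mol for the gap by which the oxazol-2-yl member would lie below the other, both barriers taken in electronic energy above the complex of the two partners at ωB97M-V/def2-TZVP//B3LYP-D3(BJ)/def2-SVP in the gas phase, came out 4.2 kcal/mol too large. Stated from one member to the other, the barrier in electronic energy above the complex of the two partners at ωB97M-V/def2-TZVP//B3LYP-D3(BJ)/def2-SVP in the gas phase of the difluoromethyl member lies 2.2 kcal/mol below that of the oxazol-2-yl member.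

What has to be known about the two transition states? In what follows, by bond order is meant the Wiberg bond order in the IAO basis, by charge the IAO charge, at B3LYP-D3(BJ)/def2-SVP. Where on the path does each one stand? The transition state is early in both members. The varied group stands on C4. The bond to ask about is N1-C4, and beside it C6-C7. The two members are about the same in the mean share of their change in bond order that the two forming bonds have made, the charge on C6, the charge on N1 and the charge on C7, all at the transition state. What charge sits on C4 itself? The difluoromethyl member shows -0.13 e on C4 at the transition state of the difluoromethyl member, and the oxazol-2-yl member shows -0.11 e on C4 at the transition state of the oxazol-2-yl member.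

How evenly do the two forming bonds change? The synchronicity at the transition state of the oxazol-2-yl member, 0.76, is smaller than that at the transition state of the difluoromethyl member, 0.86. And where does the step end? The reaction energy in electronic energy between the minima at the two ends of the path at ωB97M-V/def2-TZVP//B3LYP-D3(BJ)/def2-SVP in the gas phase for the oxazol-2-yl member, -54.2 kcal/mol, and that for the difluoromethyl member, -54.8 kcal/mol, are about the same.

One check remains: how far do the barriers hang on the level chosen? The difluoromethyl member has an 18.6 kcal/mol barrier in electronic energy above the complex of the two partners at B3LYP-D3(BJ)/def2-SVP in the gas phase for the difluoromethyl member. The oxazol-2-yl member has a 20.0 kcal/mol barrier in electronic energy above the complex of the two partners at B3LYP-D3(BJ)/def2-SVP in the gas phase for the oxazol-2-yl member.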